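Here is what you get on the board, and nothing else: `CNC(=O)c1c[cH:4][cH:10][cH:7][c:9]1[O:6][CH2:8][CH:3]=[CH2:5]>>CNC(=O)C1=C[CH:4]=[CH:10][C@H:7]([CH2:5][CH:3]=[CH2:8])[C:9]1=[O:6]`. The first thought of the forecaster was that the allyl group would leave the ether oxygen for a ring carbon in one concerted, suprafacial shift.

As drawn, from left to right, this step is a Claisen-type [3,3]-sigmatropic rearrangement of an allyl vinyl or allyl aryl ether, sulfide or amine.

Now read the drawing atom by atom, as you would at your desk. O6 is bonded to the ring carbon C9 and to C8, the methylene end of the allyl chain. The chain runs from C8 through C3 to C5, its other methylene end. C9 has two ring neighbours: C7, which carries a hydrogen, and the carbon that bears the amide group. Which bonds must change? The new bond C7-C5 forms and O6-C8 breaks. C3-C5 drops to a single bond and C8-C3 rises to a double bond. C9-O6 rises to a double bond and C7-C9 drops to a single bond. Further round the ring, C7-C10 drops to a single bond and C10-C4 rises to a double bond.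

How high should the climb be? The forecaster expected the ring to give up part of its aromatic character, which should push the barrier up. It thought the amide group would pull on the ring, and it reasoned that C7 should then be a poorer partner for the allyl end. The forecaster reasoned that the amide hydrogen would steady the ether oxygen in the reactant and in the transition state alike, so the two effects should roughly cancel. From all this it guessed a figure for the barrier.

And the two changing bonds? The forecaster argued that the breaking of O6-C8 should run ahead of the making of C7-C5, and it guessed a distance for each bond. It judged both bonds to stand roughly midway between their reactant and product values, and it concluded that the transition state would be central.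

Now turn to the calculation, and begin with the height of the climb. Unless something else is named, an energy here is a free energy (low modes after Grimme, 1 atm) at ωB97X-D/def2-SVP on geometries from B3LYP-D3(BJ)/def2-SVP in the gas phase and a barrier is counted from the minimum at the reactant end of the path. The calculation finds a barrier of 35.1 kcal/mol in free energy (low modes after Grimme, 1 atm) above the minimum at the reactant end of the path at ωB97X-D/def2-SVP//B3LYP-D3(BJ)/def2-SVP in the gas phase. The blind forecast of 31.5 kcal/mol for the barrier in free energy (low modes after Grimme, 1 atm) above the minimum at the reactant end of the path at ωB97X-D/def2-SVP//B3LYP-D3(BJ)/def2-SVP in the gas phase lies 3.6 kcal/mol under the calculated value. For the step as a whole it gives a reaction energy of 5.1 kcal/mol in free energy (low modes after Grimme, 1 atm) between the minima at the two ends of the path at ωB97X-D/def2-SVP//B3LYP-D3(BJ)/def2-SVP in the gas phase.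

What marks the top of the climb? A saddle point with a single imaginary frequency of 342i cm-1 stands there. The path has a single stage. Of the stretching of the two forming and breaking bonds in the imaginary mode, C7-C5 makes up 51%.

How long are the two bonds at that point? Take the ether bond, which begins with an O6-C8 distance of 1.44 Å at the reactant end of the path. The optimised structure then has an O6-C8 distance of 2.16 Å at the transition state. The forecast of 1.92 Å for O6-C8 is 0.24 Å shorter than the calculated value. Now the new bond, where the optimised structure has a C7-C5 distance of 2.26 Å. The forecast of 2.25 Å for C7-C5 is 0.01 Å shorter than the calculated value and counts as a hit. The path ends with a C7-C5 distance of 1.57 Å at the product end of the path.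

What can you read from the electrons? The charges are IAO charges and the bond orders are of Wiberg's kind, in the IAO basis, at B3LYP-D3(BJ)/def2-SVP. Take the atoms of the two bonds in turn. O6 carries a charge of -0.37 e on O6 at the reactant end of the path, and then a charge of -0.46 e on O6 at the transition state. C8 carries a charge of -0.04 e on C8 at the reactant end of the path, and then a charge of -0.15 e on C8 at the transition state. C5 carries a charge of -0.27 e on C5 at the reactant end of the path, and then a charge of -0.19 e on C5 at the transition state. C7 carries a charge of -0.16 e on C7 at the reactant end of the path, and then a charge of -0.15 e on C7 at the transition state.

Next, the bonds around the atoms that move. On the oxygen side the saddle point has a bond order of 1.41 for C9-O6. Inside the allyl chain stand a bond order of 1.51 for C8-C3 and a bond order of 1.44 for C3-C5. In the ring you find a bond order of 1.19 for C7-C9, a bond order of 1.29 for C7-C10 and a bond order of 1.55 for C10-C4. The two bonds named in the drawing carry a bond order of 0.33 for C7-C5 and a bond order of 0.28 for O6-C8.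

So how far along is the step at this point? C7-C5 has made 35% of its change in bond order, and O6-C8 has made 70% of its change in bond order. The two forming and breaking bonds have made 53% of their change in bond order on average. The blind forecast that the transition state would be central holds: this is a central transition state.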